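Take `C[N-:3][N+:2]#[C:8]C(F)(F)F.C[C:7](C)=[CH2:1]>>C[N:3]1[N:2]=[C:8](C(F)(F)F)[C:7](C)(C)[CH2:1]1`: you have to make C8-C7 and N3-C1, and you have to take bond order out of C8-N2 and C7-C1. The step drawn here, read from left to right, is a 1,3-dipolar cycloaddition of a nitrile imine to an alkene.

What do you have on the left? The nitrile imine offers a chain of three reacting atoms: N3, N2 and C8. N3 carries a methyl group and a formal negative charge. N2 carries a formal positive charge and no substituent, and it is joined to C8 by a triple bond. C8 carries the trifluoromethyl group. And the other molecule? The alkene has its double bond between C7 and C1. C7 carries two methyl groups and no hydrogen, while C1 is the methylene end, with two hydrogens.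

Which atom meets which? As drawn, C8 meets C7, the carbon with the two methyl groups, and N3 meets C1, the methylene end. At the saddle point the reacting atoms form a ring of five atoms.

What becomes of the old bonds? C8-N2 drops to a double bond and C7-C1 drops to a single bond. Between N3 and N2 you see a single line on both sides of the arrow.

What is new on the right? A five-membered ring has closed, and the formal charges are gone. N3 now bears its methyl group and C1, and C7 has become a quaternary carbon next to C8.

The geometries come from B3LYP-D3(BJ)/def2-SVP; the barriers, electronic energies in the gas phase, count from the separated molecules. This step's barrier reads 3.9 kcal/mol at B3LYP-D3(BJ)/def2-SVP and 8.1 kcal/mol at B3LYP-D3(BJ)/def2-TZVP, a move by +4.2 kcal/mol. Eight of ten of the 173 steps of its class computed alike show a move between +2.1 kcal/mol and +3.9 kcal/mol, with a median of +2.6 kcal/mol: this step lies over the upper end of that span. For a next step of this class computed alike: add the class's median to the barrier at B3LYP-D3(BJ)/def2-SVP and allow for 1.3 kcal/mol: in eight of ten or more of these steps the sum lay that near the barrier at B3LYP-D3(BJ)/def2-TZVP. For this step the sum did not come within the allowance: 6.5 kcal/mol, 1.6 kcal/mol from its barrier at B3LYP-D3(BJ)/def2-TZVP; without the median added the miss is 4.2 kcal/mol; this step is itself among the 173 steps counted.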